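I start at the reactant end, with every bond still as drawn. One partner is methoxide, `C[O-:6]`. Its oxygen, O6, carries the formal negative charge and has one methyl group on it. The other partner is `COC[CH2:8][Br:4]`. Here C8 is a methylene carbon. It holds Br4 on one side and a second methylene on the other, and that second methylene is bound to a methoxy oxygen.

Now the products. I read `COC[CH2:8][O:6]C` and `[Br-:4]`. O6 is bonded to C8 in the ether, and Br4 has left as bromide with the negative charge. So the list of changes is short. O6-C8 forms. C8-Br4 breaks. Nothing else in the drawing is touched. The whole step is `C[O-:6].COC[CH2:8][Br:4]>>COC[CH2:8][O:6]C.[Br-:4]`.

What is open? I write the questions down and leave them open. Does the path run through one stage or through several? Where on the path does the transition state lie? How long are O6-C8 and C8-Br4 there, and what are their bond orders? How high is the barrier? And where does each of the two bonds reach the midpoint of its change?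

I need conventions to go on. For the bonds: by bond order is meant the Wiberg bond order in the IAO basis, by charge the IAO charge. For the energies: what follows is electronic energy at B3LYP-D3(BJ)/ma-def2-SVP (with p functions on hydrogen) in a conductor-like polarizable continuum model of acetonitrile wherever nothing else is named, with each barrier counted from the complex of the two partners; the geometries were optimised in that medium too.

The shape comes up next. In the calculation, the path has a single stage. That leaves me one saddle point to locate.

I walk along the path from the reactant side and stop at the top. I look at C8 there, with O6 on one hand and Br4 on the other. The computed path shows that at 28% of the stretch of the path in which the bonds change the electronic energy at B3LYP-D3(BJ)/ma-def2-SVP (with p functions on hydrogen) in a conductor-like polarizable continuum model of acetonitrile is 7.1 kcal/mol above the complex of the two partners, with O6-C8 at 2.33 Å (bond order 0.23), C8-Br4 at 2.29 Å (0.62). As for its position, judged by how far the bond changes have come, the transition state is early.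

This point is the top, and the climb comes out as a 7.1 kcal/mol barrier in electronic energy above the complex of the two partners at B3LYP-D3(BJ)/ma-def2-SVP (with p functions on hydrogen) in a conductor-like polarizable continuum model of acetonitrile. On the same geometries, a second functional yields a 9.3 kcal/mol barrier in electronic energy above the complex of the two partners at ωB97M-V/def2-TZVP//B3LYP-D3(BJ)/ma-def2-SVP (with p functions on hydrogen) in a conductor-like polarizable continuum model of acetonitrile.

I move on past the saddle point. Now I ask for the midpoint of each bond change. For the bond to bromine, C8-Br4 is half changed at 40% of the stretch of the path in which the bonds change. For the bond to oxygen, O6-C8 is half changed at 52% of that stretch.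

One stop remains, closer to the product end. What do I look at there? The same three atoms. I want the distance from O6 to C8, the distance from C8 to Br4, the two bond orders, and the energy against the complex. The optimised path has it that at 75% of the stretch of the path in which the bonds change the electronic energy at B3LYP-D3(BJ)/ma-def2-SVP (with p functions on hydrogen) in a conductor-like polarizable continuum model of acetonitrile is 14.4 kcal/mol below the complex of the two partners, with O6-C8 at 1.79 Å (bond order 0.73), C8-Br4 at 2.70 Å (0.11).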